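`C[B:9](C)[O:5][C:3](c1cccc(C#N)c1)=[CH2:7].[CH2:4]=[O:2]`

Take C7-C4, B9-O2 and O5-B9, the bonds that have to be made and broken in this reaction: `C[B:9](C)[O:5][C:3](c1cccc(C#N)c1)=[CH2:7].[CH2:4]=[O:2]>>C[B:9](C)[O:2][CH2:4][CH2:7][C:3](c1cccc(C#N)c1)=[O:5]`. The step drawn here, read from left to right, is an aldol addition of a boron enolate to an aldehyde over a ring of six in which boron passes from the enolate's oxygen to the aldehyde's.

What are you looking at on the reactant side? One molecule, `[CH2:7]=[C:3]([O:5][B:9](C)C)c1cccc(C#N)c1`, is the boron enolate: C3 bears O5, a benzene ring and a double bond to the methylene carbon C7. That benzene ring has a cyano group meta to C3. O5 is bonded to B9, and B9 bears two methyl groups. The other molecule, `[CH2:4]=[O:2]`, is formaldehyde: C4 is double-bonded to O2 and bears two hydrogens.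

And the product side? You find one molecule, `C[B:9](C)[O:2][CH2:4][CH2:7][C:3](=[O:5])c1cccc(C#N)c1`, a ketone in which a chain runs from C3 through C7 and C4 to O2 and on to B9. Which bonds are new? C7-C4 forms, joining the methylene end of the enolate to the carbon of the aldehyde, and B9-O2 forms too. Which bond is lost? O5-B9 breaks. What becomes of the double bonds? C7-C3 drops to a single bond, O2-C4 drops to a single bond, and C3-O5 rises to a double bond. O5 is now the oxygen of the ketone, and C3 is its carbonyl carbon, bonded to the benzene ring and to C7.

The two levels differ in how the energy is computed, not in the structures: the geometries are those of B3LYP-D3(BJ)/def2-SVP; each reaction energy is taken between the separate, relaxed molecules of the two sides; the energies are electronic, in the gas phase. The reaction energy of this step is -34.5 kcal/mol at M06-2X/def2-TZVP, -34.7 kcal/mol at ωB97M-V/def2-TZVP: the reaction energy shifts by -0.2 kcal/mol. Among the 70 steps counted for this class, the median shift is -0.8 kcal/mol and eight of ten fall between -1.3 kcal/mol and -0.2 kcal/mol; this step, not one of those counted, lies at the upper end of that span. On a further step of the class, the class's rule gives that step's reaction energy at ωB97M-V/def2-TZVP as the one at M06-2X/def2-TZVP less 0.8 kcal/mol; 0.6 kcal/mol is the margin, as far as that span reaches from the median; what the margin covers is the shift's spread among the counted steps, not the error of either level; a margin of more than half the median (0.6 kcal/mol on 0.8 kcal/mol) leaves the sign of the shift settled in eight cases of ten and its size open between -1.3 kcal/mol and -0.2 kcal/mol: what carries over is which way, not how far. Worked on this step, -34.5 kcal/mol less 0.8 kcal/mol makes -35.3 kcal/mol; at ωB97M-V/def2-TZVP the calculation gives -34.7 kcal/mol; the difference, 0.6 kcal/mol, is inside the margin; if the 0.8 kcal/mol is left out, the gap comes to 0.2 kcal/mol, which is less: this step fares better without the rule.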